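Question: what does "the barrier" mean for the rearrangement of `[CH2:12]=[CH:1][CH2:9][O:4][c:8]1[cH:10][cH:11][cH:6][c:5](C)[cH:7]1` to `C=CC[C@@H]1C(=O)C=CC=C1C`, and how high is it?

The reactant is a benzene ring that carries an allyloxy group on C8 and a methyl group on C5. C7 lies between these two carbons and bears a hydrogen. The allyl chain runs from O4 through C9 and C1 to the terminal C12. In the step, C7-C12 forms and O4-C9 breaks. C8-O4 rises to a double bond, and so does C9-C1, while C1-C12 drops to a single bond. The reacting atoms O4, C9, C1, C12, C7 and C8 close a ring of six atoms at the transition state, in a chair shape. In the product C7 is tetrahedral, bears the allyl group and sits next to a carbonyl group at C8.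

From the structures alone, the forecaster reasoned that the ring gives up its delocalization in this step. It reasoned that the transition state should pay part of that price and that the product should pay essentially all of it. The forecaster thought that the new carbonyl group and the new carbon-carbon single bond would roughly repay the product's cost, so the dienone was expected to lie slightly above the ether. The forecaster judged that the methyl group on C5 would help and hamper in like measure, so it expected this group to change the barrier hardly at all.

Now the energies need a convention: what follows is electronic energy at ωB97M-V/def2-TZVP on geometries from B3LYP-D3(BJ)/def2-SVP in the gas phase wherever nothing else is named, with each barrier counted from the reactant at its lowest located minimum. The calculation gives a barrier of 39.4 kcal/mol in electronic energy above the reactant at its lowest located minimum at ωB97M-V/def2-TZVP//B3LYP-D3(BJ)/def2-SVP in the gas phase. On the height of the climb, the blind forecast of 33.0 kcal/mol for the barrier in electronic energy above the reactant at its lowest located minimum at ωB97M-V/def2-TZVP//B3LYP-D3(BJ)/def2-SVP in the gas phase came out 6.4 kcal/mol too low. For the step as a whole the calculation gives a reaction energy of 7.7 kcal/mol in electronic energy between the separate, relaxed molecules of the two sides at ωB97M-V/def2-TZVP//B3LYP-D3(BJ)/def2-SVP in the gas phase. On this quantity, the blind forecast of 4.0 kcal/mol for the reaction energy in electronic energy between the separate, relaxed molecules of the two sides at ωB97M-V/def2-TZVP//B3LYP-D3(BJ)/def2-SVP in the gas phase came out 3.7 kcal/mol too low.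

The starting point of the count can be chosen differently. The calculation then gives a barrier of 38.7 kcal/mol in electronic energy above the minimum at the reactant end of the path at ωB97M-V/def2-TZVP//B3LYP-D3(BJ)/def2-SVP in the gas phase.

The level of theory can be varied as well, with the saddle point kept as it is: on this one geometry the barrier in electronic energy above the reactant at its lowest located minimum in the gas phase comes to 33.6 kcal/mol at B3LYP-D3(BJ)/def2-SVP, 31.5 kcal/mol at B3LYP-D3(BJ)/def2-TZVP, 42.9 kcal/mol at M06-2X/def2-SVP, 40.6 kcal/mol at M06-2X/def2-TZVP and 39.4 kcal/mol at ωB97M-V/def2-TZVP. Against the level of the geometry itself, going from B3LYP-D3(BJ)/def2-SVP to B3LYP-D3(BJ)/def2-TZVP//B3LYP-D3(BJ)/def2-SVP, in electronic energy in the gas phase, lowers the barrier by 2.1 kcal/mol. With the other functional, going from B3LYP-D3(BJ)/def2-SVP to M06-2X/def2-SVP//B3LYP-D3(BJ)/def2-SVP, in electronic energy in the gas phase, raises the barrier by 9.3 kcal/mol, and going from B3LYP-D3(BJ)/def2-SVP to M06-2X/def2-TZVP//B3LYP-D3(BJ)/def2-SVP, in electronic energy in the gas phase, raises the barrier by 7.1 kcal/mol.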